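`CO[C:6]([O:8][C@H:1](OC(C)C)[CH:9]=[CH2:5])=[CH2:2]`

Two bonds carry this step: C2-C5 forms and O8-C1 breaks. The reactant is `CO[C:6]([O:8][C@H:1](OC(C)C)[CH:9]=[CH2:5])=[CH2:2]`. In it O8 links C6, which holds a methoxy group and the methylene end C2, to C1, which holds an isopropoxy group and the vinyl unit made of C9 and C5.

What happens to the four bonds that lie between these two? C6-O8 rises to a double bond and so does C1-C9. C2-C6 drops to a single bond, and C9-C5 drops to a single bond as well. The product is `CO[C:6](=[O:8])[CH2:2][CH2:5]/[CH:9]=[CH:1]\OC(C)C`, a methyl ester whose chain ends in an enol ether.

What shape does the saddle point take? The reacting atoms C1, O8, C6, C2, C5 and C9 form a ring of six atoms there, and the shape is a boat. This saddle point, and the minima on both sides of it, were optimised at B3LYP-D3(BJ)/def2-SVP in the gas phase; every other level enters as a single point on those structures.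

How is the height of the climb counted? In what follows, barriers are counted from the reactant at its lowest located minimum; unless something else is named they are given in electronic energy, in the gas phase, at B3LYP-D3(BJ)/def2-SVP.

What does a change of basis set do to the computed height, with the rest of the level's name kept? For this saddle point, set against B3LYP-D3(BJ)/def2-SVP, B3LYP-D3(BJ)/def2-TZVP//B3LYP-D3(BJ)/def2-SVP moves the barrier, counted from the reactant at its lowest located minimum, by 0.9 kcal/mol, which counts as about the same, both in electronic energy in the gas phase.

And what does the third level do, whose name differs in both parts? Here, set against B3LYP-D3(BJ)/def2-SVP, M06-2X/6-31G(d)//B3LYP-D3(BJ)/def2-SVP raises the barrier, counted from the reactant at its lowest located minimum, by 8.3 kcal/mol, both in electronic energy in the gas phase.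

How high, then, is the barrier at each of the three levels, taken in the same order? According to the calculation, with the saddle point and the minima on both sides kept as optimised at B3LYP-D3(BJ)/def2-SVP, the barrier in electronic energy above the reactant at its lowest located minimum in the gas phase comes to 15.6 kcal/mol at B3LYP-D3(BJ)/def2-SVP, 14.8 kcal/mol at B3LYP-D3(BJ)/def2-TZVP and 23.9 kcal/mol at M06-2X/6-31G(d).

What does the step give back once the product has relaxed? At the geometry's own level the calculation finds a reaction energy in electronic energy between the separate, relaxed molecules of the two sides at B3LYP-D3(BJ)/def2-SVP in the gas phase that comes to -36.7 kcal/mol.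

With the second basis set there is a reaction energy in electronic energy between the separate, relaxed molecules of the two sides at B3LYP-D3(BJ)/def2-TZVP//B3LYP-D3(BJ)/def2-SVP in the gas phase that comes to -36.0 kcal/mol.

The third level yields a reaction energy in electronic energy between the separate, relaxed molecules of the two sides at M06-2X/6-31G(d)//B3LYP-D3(BJ)/def2-SVP in the gas phase that comes to -34.7 kcal/mol.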